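In `C1CC([C:6]#[N+:1][N-:4][C:2](C2CC2)=[O:3])C1>>C1CC([c:6]2[o:3][c:2](C3CC3)[n:4][n:1]2)C1` one bond has to be made, C6-O3, and the drawing shows none that must break. Which atoms have to meet? O3 is the carbonyl oxygen on C2, and C6 stands at the other end of the chain, bonded to N1. The chain runs C6, N1, N4, C2, O3, so joining its two ends closes a ring. The product carries a five-membered ring, with a cyclobutane ring on C6 and a cyclopropane ring on C2.

What happens to the bonds that stay in place? C2-O3 drops to a single bond, and N4-C2 rises to a double bond. C6-N1 is drawn as a triple bond on the left and as a ring bond on the right. The formal charges of the reactant, plus on N1 and minus on N4, are gone in the product as drawn. The step drawn here, read from left to right, is a ring closure of an N-acyl nitrile imine to a 1,3,4-oxadiazole.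

The saddle point of this closure and the minima on both sides were optimised at B3LYP-D3(BJ)/def2-SVP in the gas phase. How high does the saddle point stand at that level? And how far does the number differ at three other levels, each a single point on those geometries? Unless something else is named, an energy here is an electronic energy at B3LYP-D3(BJ)/def2-SVP in the gas phase and a barrier is counted from the reactant at its lowest located minimum.

What does each change of level do to the barrier? From B3LYP-D3(BJ)/def2-SVP to B3LYP-D3(BJ)/6-31G(d)//B3LYP-D3(BJ)/def2-SVP the barrier, counted from the reactant at its lowest located minimum, falls by 1.7 kcal/mol; both barriers are in electronic energy in the gas phase. Next in line, from B3LYP-D3(BJ)/def2-SVP to PBE0-D3(BJ)/def2-SVP//B3LYP-D3(BJ)/def2-SVP the barrier, counted from the reactant at its lowest located minimum, moves by 0.2 kcal/mol: the two values count as about the same; both barriers are in electronic energy in the gas phase. For the third level, from B3LYP-D3(BJ)/def2-SVP to M06-2X/def2-TZVP//B3LYP-D3(BJ)/def2-SVP the barrier, counted from the reactant at its lowest located minimum, rises by 1.8 kcal/mol; both barriers are in electronic energy in the gas phase.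

How high, then, is the barrier itself at each level? At the geometry's own level, the ring closure has a barrier of 7.7 kcal/mol at B3LYP-D3(BJ)/def2-SVP in the gas phase, in electronic energy, above the reactant at its lowest located minimum. Next comes a barrier of 6.0 kcal/mol at B3LYP-D3(BJ)/6-31G(d)//B3LYP-D3(BJ)/def2-SVP in the gas phase, in electronic energy, above the reactant at its lowest located minimum. The list goes on with a barrier of 7.9 kcal/mol at PBE0-D3(BJ)/def2-SVP//B3LYP-D3(BJ)/def2-SVP in the gas phase, in electronic energy, above the reactant at its lowest located minimum. The closure ends the series with a barrier of 9.5 kcal/mol at M06-2X/def2-TZVP//B3LYP-D3(BJ)/def2-SVP in the gas phase, in electronic energy, above the reactant at its lowest located minimum.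

Where does the product lie at these levels? Taken in the same order, the ring closure comes with a -29.4 kcal/mol reaction energy at B3LYP-D3(BJ)/def2-SVP in the gas phase, in electronic energy, between the reactant and the product, each at its lowest located minimum. Next comes a -32.5 kcal/mol reaction energy at B3LYP-D3(BJ)/6-31G(d)//B3LYP-D3(BJ)/def2-SVP in the gas phase, in electronic energy, between the reactant and the product, each at its lowest located minimum. The list goes on with a -33.7 kcal/mol reaction energy at PBE0-D3(BJ)/def2-SVP//B3LYP-D3(BJ)/def2-SVP in the gas phase, in electronic energy, between the reactant and the product, each at its lowest located minimum. The series ends with a -34.0 kcal/mol reaction energy at M06-2X/def2-TZVP//B3LYP-D3(BJ)/def2-SVP in the gas phase, in electronic energy, between the reactant and the product, each at its lowest located minimum.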